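The reaction as drawn: `C1CC1[N+:6](=[CH2:7])[O-:3].COC(=O)[C:8]#[N:2]>>COC(=O)[C:8]1=[N:2][CH2:7][N:6](C2CC2)[O:3]1`. The step drawn here, read from left to right, is a 1,3-dipolar cycloaddition of a nitrone to a nitrile.

Reading this as a synthetic chemist, I start with what hangs on the reacting atoms. In `[CH2:7]=[N+:6]([O-:3])C1CC1`, the nitrogen N6 carries a cyclopropyl ring and the oxygen O3, and it has a double bond to the methylene carbon C7. N6 bears the formal plus charge and O3 the formal minus charge. O3 has no other neighbour, and C7 has two hydrogens and nothing else beyond N6. The cyclopropyl ring stands next to both reacting ends, one atom away from C7 and from O3, and it takes no part in the bond changes.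

In `COC(=O)[C:8]#[N:2]`, the cyano group has its carbon C8 tied directly to the carbonyl carbon of a methyl ester. Its nitrogen N2 carries no substituent at all. The ester group stays as drawn, with its carbonyl and its methoxy group untouched.

Two bonds form between the molecules. The methylene carbon C7 joins the nitrile nitrogen in the new bond C7-N2, and the oxygen joins the carbon bearing the ester in the new bond O3-C8. C7-N6 drops to a single bond, and N2-C8 drops from a triple to a double bond. N6 and O3 stay joined, and nothing in the drawing breaks apart.

The product carries a new ring of five atoms, closed through O3, N6, C7, N2 and C8, with the ester group on C8, the cyclopropyl ring on N6 and no formal charges.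

On geometries from B3LYP-D3(BJ)/def2-SVP throughout: electronic energies in the gas phase, with barriers from the separated molecules. This step's barrier is 10.6 kcal/mol at M06-2X/def2-TZVP and 9.4 kcal/mol at ωB97M-V/def2-TZVP: it moves by -1.2 kcal/mol. Eight of ten of the 51 steps of its class computed alike show a move between -1.8 kcal/mol and -0.8 kcal/mol, with a median of -1.4 kcal/mol: this step lies inside that span. For a next step of this class computed alike: add the class's median to the barrier at M06-2X/def2-TZVP and allow for 0.6 kcal/mol: in eight of ten or more of these steps the sum lay that near the barrier at ωB97M-V/def2-TZVP. This step's own sum, 9.2 kcal/mol, misses its barrier at ωB97M-V/def2-TZVP by 0.2 kcal/mol: within the allowance; with nothing added the two barriers lie 1.2 kcal/mol apart; this step is one of the 51 steps counted.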